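How high is the barrier to turning this carbamate about its carbon-nitrogen bond? Here is the drawing: `c1c2c([nH]c(O)c2C2=Nc3ccccc3/C2=N\O[C:1]([N:2]([CH2:4]C)[CH2:6][CH3:5])=[O:3])c(cc1)Br`. The moving bond is C1-N2, and the atoms to track are O3 on one side of it and C4 and C6 on the other. No bond forms or breaks: this is a turn about the carbon-nitrogen bond in a carbamate. C1 carries the carbonyl oxygen O3 and an ester oxygen, and that ester oxygen leads on to an oxime nitrogen. N2 carries an ethyl group through C6, with C5 at its end, and another through C4. The oxime carbon sits in a ring fused to a benzene ring, and that ring bears a bromine-substituted hydroxyindole. The source of both geometries and energies is a neural network potential named OrbMol v2. First, though, comes the forecast made from the drawing alone.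

The forecaster started from the moving bond, reasoning that the nitrogen lone pair spilled into the carbonyl and that the barrier was essentially the price of breaking that sharing, with the ethyl groups trading places between ends of nearly equal energy. A carbamate was taken to begin below an amide, as the ester oxygen on C1 also fed the carbonyl and competed with the nitrogen. The oxime nitrogen on that oxygen weakened it as a donor, which was thought to help N2 a little, but electron-poor esters of this sort were mistakenly recalled as having somewhat lower barriers, when they tend to have higher ones, and on that premise the forecaster let these effects cancel. The ethyl groups were judged to crowd the planar form against O3 and the oxime oxygen, and twisting was taken to relieve some of that crowding. With nothing around the molecule in the gas phase to steady the polar planar form, the barrier was kept modest, and the bromoindole end was set aside as too remote to count. At the saddle point the forecaster pictured the lone pair turned away from the carbonyl system and the nitrogen going pyramidal, which stretched the axis.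

The potential was trained to match ωB97M-V/def2-TZVPD. Now the ends of the motion. The side of O3 is held by C6 in the form it leaves and by C4 in the form it reaches. The drawing makes C6 and C4 equivalent: the two ends differ only in how the rest is folded. Gas-phase electronic energy is meant, counted from the starting minimum. A 15.6 kcal/mol barrier comes out of the calculation. The path was traced from a single starting conformer. For the barrier the guess was 14.5 kcal/mol, 1.1 kcal/mol too low. End minus start comes to 0.0 kcal/mol, and the two count as level.

On to the geometry. At the saddle point C1-N2 comes to 1.41 Å; it is 1.34 Å in the form it leaves and 1.34 Å in the form it reaches. The guess of 1.43 Å for the axis at the saddle point ended up 0.02 Å too long. C1-O3 is 1.20 Å at all three points. The torsion angle O3-C1-N2-C6 moves from about 0° in the form it leaves to 69° in the transition structure and to about 175° in the form it reaches. The torsion O3-C1-N2-C4 runs from about 175° through -62° at the saddle to about 0°. At the transition state C6 and C4 straddle the carbonyl plane and lean toward O3. The total of the bond angles around N2 moves from 360° through about 340° in the transition state to 360°. Now the outer carbons. The group joined through C6-N2 turns as well. At the transition state the torsion C5-C6-N2-C4 comes to -170°; it is about -85° in the form it leaves and about -95° in the form it reaches. The group joined through N2-C4 turns as well. One last note for these study pages. Just one of the two paths over the top was followed.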